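`[CH:2]#[N+:6][S-:4].C[N:8]=[CH2:1]`

Note to self, worked from the drawings up. Start with what sits on the reacting atoms. In the left partner C2 carries one hydrogen beside its triple bond to N6. N6 has the formal positive charge and stands between C2 and S4, and S4 has the formal negative charge and no other substituent. In the right partner N8 carries a methyl group and a double bond to C1, and C1 is a methylene end with two hydrogens. The step as drawn: `[CH:2]#[N+:6][S-:4].C[N:8]=[CH2:1]>>C[N:8]1[S:4][N:6]=[CH:2][CH2:1]1`.

As drawn, from left to right, this step is a 1,3-dipolar cycloaddition of a nitrile sulfide to an imine. This way round is computed here as a rival to the other one; whether partners of these two kinds take it in an experiment is not said here.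

Reading the two sides against each other: two bonds form, C2-C1 and S4-N8. C2 and S4 are the two ends of the three-atom chain of the left partner, and C1 and N8 are the two atoms of the double bond of the right partner. The drawn product is a five-membered ring. Walking round it gives N8, S4, N6, C2, C1 and back to N8. C1-N8 drops to a single bond. C2-N6 is triple on the left side of the drawing and double on the right. The hydrogen stays on C2 and the methyl group stays on N8. S4 carries no formal charge in the product, and neither does N6.

What I want from the calculation is a place on the path, a height, and a measure of how far the new bonds have come. For the numbers to come, barriers are counted from the complex of the two partners; unless something else is named they are given in electronic energy, in the gas phase, at B3LYP-D3(BJ)/def2-SVP. Also, bond orders are Wiberg bond orders in the IAO basis.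

Now along the path from the reactant end. Where does the transition state lie? The transition state lies at 35% of the stretch of the path in which the bonds change. Next, the two forming bonds, C2-C1 and S4-N8, and the atoms they join. 35% into the stretch of the path in which the bonds change, the electronic energy at B3LYP-D3(BJ)/def2-SVP in the gas phase stands at 12.9 kcal/mol above the complex of the two partners; C2-C1 is 2.10 Å long (bond order 0.37), S4-N8 is 2.66 Å long (0.26).

How high is the barrier? The calculation gives a 12.9 kcal/mol barrier in electronic energy above the complex of the two partners at B3LYP-D3(BJ)/def2-SVP in the gas phase. Beside it stands a 17.1 kcal/mol barrier in electronic energy above the complex of the two partners at ωB97M-V/def2-TZVP//B3LYP-D3(BJ)/def2-SVP in the gas phase.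

How far have the two forming bonds come at the transition state? The two forming bonds have made 32% of their change in bond order at the transition state, on average: by that measure (under 40% early, over 60% late) it is early; where it lies on the way, in per cent of the stretch, is another measure. The path runs in one stage.

Stay with C2-C1 and S4-N8 and go on along the stretch. 97% into the stretch of the path in which the bonds change, the electronic energy at B3LYP-D3(BJ)/def2-SVP in the gas phase stands at 20.8 kcal/mol below the complex of the two partners; C2-C1 is 1.52 Å long (bond order 0.99), S4-N8 is 2.01 Å long (0.84). The point at 97% of that stretch is not the path's end: its energy stands 8.4 kcal/mol above the minimum at the product end of the path. The whole step comes with a -29.2 kcal/mol reaction energy in electronic energy between the minima at the two ends of the path at B3LYP-D3(BJ)/def2-SVP in the gas phase. With the geometries unchanged, a better level, ωB97M-V/def2-TZVP, gives this step a reaction energy of -39.4 kcal/mol.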